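In `C[C:5](C)=[N+:1]=[N-:4].COC(=O)C[C:7]#[CH:9]>>COC(=O)C[C:7]1=[CH:9][N:4]=[N:1][C:5]1(C)C` the bonds to be made are C5-C7 and N4-C9, and the drawing has no bond broken outright. The step drawn here, read from left to right, is a 1,3-dipolar cycloaddition of a diazo compound to an alkyne.

What are the two molecules? The diazo compound `C[C:5](C)=[N+:1]=[N-:4]` has a chain of three atoms, C5, N1 and N4. C5 carries two methyl groups and a double bond to N1. N1 bears the formal positive charge, and N4, at the end of the chain, bears the formal negative charge. The alkyne `[CH:9]#[C:7]CC(=O)OC` is a methyl ester. Its triple bond joins C7 and C9. C9 carries one hydrogen, and C7 carries a methylene group that links it to the carbonyl carbon of the ester group.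

What becomes of the bonds at the reacting atoms? C5-N1 drops to a single bond, and C7-C9 drops to a double bond.

What does the product look like? `COC(=O)C[C:7]1=[CH:9][N:4]=[N:1][C:5]1(C)C` holds a five-membered ring, which runs C5, N1, N4, C9, C7 and has two neighbouring nitrogen atoms. This drawing carries no formal charge.

Barriers are heights above the separated molecules; one level serves throughout, B3LYP-D3(BJ)/def2-SVP, and the energies are electronic; a solvent model enters by single points alone, on the geometries optimised in the gas phase. For this step a barrier of 12.0 kcal/mol in a conductor-like polarizable continuum model of acetonitrile stands beside one of 11.8 kcal/mol in the SMD (solvation model based on density) continuum model of acetonitrile; the shift with the change of model is -0.2 kcal/mol. Among the steps counted for the class, 520 in all, this change of model moves the barrier by -0.8 kcal/mol in the median; -1.3 kcal/mol to -0.2 kcal/mol covers eight of ten steps; this step belongs to those counted and lies at the upper edge of that span. As for a further step of this class, the barrier in the conductor-like model of acetonitrile less 0.8 kcal/mol serves as the estimate of the one in the SMD model of acetonitrile, in most cases within 0.6 kcal/mol (so far does the span reach from its median); what the margin covers is the shift's spread among the counted steps, not a model's error; more than half of the median shift is margin here (0.6 kcal/mol of 0.8 kcal/mol): the direction carries to a further step, the size much less so. On the present step 12.0 kcal/mol less 0.8 kcal/mol comes out at 11.2 kcal/mol; the calculation in the SMD model of acetonitrile gives 11.8 kcal/mol; the two lie 0.6 kcal/mol apart, inside the margin; with nothing taken off the gap would be 0.2 kcal/mol: on this step the rule does worse than leaving the barrier as it is.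

How often such an estimate holds was counted on some computed cases of the class; for further cases it may hold less often.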